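`C[C:5]#[CH:1].C1CC1[S:7][OH:2]>>C/[CH:5]=[CH:1]/[S@:7](C1CC1)=[O:2]`

`C[C:5]#[CH:1].Clc1ccccc1[S:7][OH:2]>>C/[CH:5]=[CH:1]/[S@:7](c1ccccc1Cl)=[O:2]`

The two reactions drawn here belong to one class: read from left to right, each is a syn addition of a sulfenic acid to an alkyne over five centres, giving the vinyl sulfoxide.

The single change between the two structures is the group on S7: a three-membered carbon ring in the cyclopropyl member, a chlorine-bearing benzene ring in the 2-chlorophenyl member. In each case the group is bonded straight to S7 through one ring carbon, so it sits on an atom that gains a bond. In the 2-chlorophenyl member the chlorine stands on the ring carbon next to that attachment point. No bond of either group forms or breaks. The rest of the drawing is common to both members. The alkyne is propyne, with a terminal carbon C1 carrying its one hydrogen and an inner carbon C5 carrying the methyl group. The sulfenic acid has S7 bonded to O2, and O2 bonded to H2. In the same step C5-H2 forms, C1-S7 forms and O2-H2 breaks. C5-C1 is drawn as a triple bond on the left and as a double bond on the right, and S7-O2 goes from a single bond to a double bond. Each product is a vinyl sulfoxide: C1 carries S7, C5 carries the former H2 and the methyl group, and S7 keeps O2 and its ring group.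

No lower barrier is named where the two lie within 1.0 kcal/mol; every barrier below is computed at B3LYP-D3(BJ)/def2-SVP in the gas phase; each structure is optimised at B3LYP-D3(BJ)/def2-SVP, and the harmonic frequencies are computed on it at the same level; either member's barrier starts from the separated molecules; 298.15 K and 1 atm, ideal gas, are the conditions of the free energies; from two separated molecules a barrier in free energy also counts the free motion that is lost when the two move as one at the saddle point, which the electronic energy leaves out.

The cyclopropyl member's barrier stands at 11.8 kcal/mol and the 2-chlorophenyl member's at 10.9 kcal/mol in electronic energy; at 0.9 kcal/mol apart the two are too close to call.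

In free energy one finds a barrier of 21.7 kcal/mol for the cyclopropyl member and of 20.5 kcal/mol for the 2-chlorophenyl member; between the two lies a gap of 1.2 kcal/mol, the 2-chlorophenyl member being the lower.

From electronic energy to free energy the cyclopropyl member's barrier moves by +9.9 kcal/mol and the 2-chlorophenyl member's by +9.6 kcal/mol; taken as the 2-chlorophenyl member's barrier less the cyclopropyl member's, the gap is -0.9 kcal/mol in electronic energy and -1.2 kcal/mol in free energy, a move of 0.3 kcal/mol.

Over 274 counted pairs, made of 197 reactions of this class, a barrier's move has a median size of 10.3 kcal/mol, a gap's move one of 0.3 kcal/mol, and eight of ten gaps move by no more than 0.7 kcal/mol; 119 of the pairs have a gap that is called in electronic energy: in free energy the order is kept in 101 of these, turned round in none and too close to call in 18; this pair is among those counted.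

Where a further pair of the class comes in, the estimate of the gap in free energy is the gap in electronic energy, to within 0.7 kcal/mol in eight cases of ten; a single barrier is another matter: its median move, 10.3 kcal/mol, is at least twice the gap's, 0.3 kcal/mol; how true the harmonic treatment is lies outside these numbers.

Worked on this pair: a move of 0.3 kcal/mol, within the allowance of 0.7 kcal/mol; and an order that cannot be called in electronic energy is called in free energy: the lower barrier is the 2-chlorophenyl member's.

How often such an estimate holds was counted on some computed cases of the class; for further cases it may hold less often.

Outside that comparison, on the same geometries, the more reliable ωB97M-V/def2-TZVP gives electronic barriers of 19.0 kcal/mol for the cyclopropyl member and 16.7 kcal/mol for the 2-chlorophenyl member. By those values the 2-chlorophenyl member has the lower barrier.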